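`FC(F)(F)O[C:1]1=[C:9](C(F)(F)F)[CH2:8][N:4]=[N:2][CH2:7]1>>FC(F)(F)O[C:1]([C:9](C(F)(F)F)=[CH2:8])=[CH2:7].[N:4]#[N:2]`

`CC(C)[C:1]1=[C:9](C(F)(F)F)[CH2:8][N:4]=[N:2][CH2:7]1>>CC(C)[C:1]([C:9](C(F)(F)F)=[CH2:8])=[CH2:7].[N:4]#[N:2]`

As drawn, from left to right, either reaction is a retro-Diels-Alder loss of dinitrogen from a 3,6-dihydropyridazine to a diene.

Common to the trifluoromethoxy member and the isopropyl member is a six-membered ring of four carbons and two nitrogens. Read around the ring, the atoms run C1, C9, C8, N4, N2, C7, with a carbon-carbon double bond between C1 and C9 and a nitrogen-nitrogen double bond between N2 and N4. C7 and C8 are methylene carbons, each bonded to one ring nitrogen. C9 carries a trifluoromethyl group in both members.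

The bond changes are shared as well: C8-N4 breaks and C7-N2 breaks, and no bond is drawn between atoms that were apart. Within the carbon chain, C9-C1 drops to a single bond, while C8-C9 and C1-C7 each rise to a double bond. The N2-N4 double bond becomes the triple bond of dinitrogen.

The one group that is changed stands on C1. In the trifluoromethoxy member, C1 is bonded to the oxygen of that group; in the isopropyl member, it is bonded to the central carbon of the isopropyl group. Neither breaking bond touches C1, which stands next to C7, one end of C7-N2. C8, at one end of C8-N4, lies two bonds from C1. The bonds from C1 to C7 and to C9 both change order.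

Each reaction gives dinitrogen and an open-chain diene with methylene ends at C7 and C8, the changed group on C1 and the trifluoromethyl group on C9.

A gap is called only where it is larger than 1.0 kcal/mol; the energies at both levels rest on the geometries optimised at B3LYP-D3(BJ)/def2-SVP; the numbers compared are electronic energies in the gas phase; a barrier means, for both members, the height above the reactant at its lowest located minimum.

The trifluoromethoxy member comes to a barrier of 9.0 kcal/mol at B3LYP-D3(BJ)/def2-SVP, the isopropyl member to one of 10.7 kcal/mol; the trifluoromethoxy member's is the lower by 1.7 kcal/mol.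

The barriers at B3LYP-D3(BJ)/def2-TZVP are 7.2 kcal/mol for the trifluoromethoxy member and 9.2 kcal/mol for the isopropyl member; between the two lies a gap of 2.0 kcal/mol, the trifluoromethoxy member being the lower.

The barriers move by -1.8 kcal/mol for the trifluoromethoxy member and by -1.5 kcal/mol for the isopropyl member between B3LYP-D3(BJ)/def2-SVP and B3LYP-D3(BJ)/def2-TZVP; with its sign, as the isopropyl member's barrier less the trifluoromethoxy member's, the gap reads +1.7 kcal/mol and then +2.0 kcal/mol: a move of 0.3 kcal/mol.

Taking the counted pairs of the class together, 315 pairs of 253 reactions, a barrier's move has a median size of 1.6 kcal/mol, a gap's move one of 0.3 kcal/mol, and eight of ten gaps move by no more than 0.7 kcal/mol; 144 of the pairs have a gap that is called at B3LYP-D3(BJ)/def2-SVP: at B3LYP-D3(BJ)/def2-TZVP the order is kept in 123 of these, turned round in none and too close to call in 21; this pair is among those counted.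

When a further pair of the class is taken up, take the gap at B3LYP-D3(BJ)/def2-SVP as the estimate of the gap at B3LYP-D3(BJ)/def2-TZVP, usually to within 0.7 kcal/mol; the barriers themselves move at least twice as far: 1.6 kcal/mol in the median against 0.3 kcal/mol; how true either level is lies outside these numbers.

Worked on this pair: a move of 0.3 kcal/mol, within the 0.7 kcal/mol that eight of ten keep; the trifluoromethoxy member has the lower barrier at B3LYP-D3(BJ)/def2-SVP and at B3LYP-D3(BJ)/def2-TZVP alike: the order holds.

How often such an estimate holds was counted on some computed cases of the class; for further cases it may hold less often.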